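`CO[C:2]1=[C:5](C)[C:8](=[O:1])[C:9](=[O:10])[N:6]1C`

Both members share one five-membered ring. N6 carries a methyl group and is bonded to C2 and to the carbonyl carbon C9; C9 is bonded to a second carbonyl carbon, C8; C8 is bonded to C5, which carries a methyl group and stands double-bonded to C2. The methoxy member is `CO[C:2]1=[C:5](C)[C:8](=[O:1])[C:9](=[O:10])[N:6]1C`, and the (methoxycarbonyl)methyl member is `COC(=O)C[C:2]1=[C:5](C)[C:8](=O)[C:9](=[O:10])[N:6]1C`. The two differ only in the group on C2: an oxygen-linked methoxy group in one, a methylene-linked ester group in the other. In the reaction C9 leaves as carbon monoxide: N6-C9 and C9-C8 break. C9-O10 rises to a triple bond, N6-C2 rises to a double bond, C8-C5 rises to a double bond and C5-C2 drops to a single bond, so the open product has an imine at C2 and a ketene at C8. The varied group therefore sits on C2, next to N6, which loses its bond to C9.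

The forecaster reasoned that the methylene carbon would insulate the ester carbonyl from the ring, and that this group would be a spectator. The forecaster thought that the methoxy oxygen would join N6 in pushing electron density through the C2-C5 double bond into the C8 carbonyl. The forecaster argued that this conjugation would be dismantled as the ring opens, and that the methoxy group would stabilise the reactant more than the transition state. The forecaster concluded that the (methoxycarbonyl)methyl member would have the lower barrier, and that the methoxy member would lie above it by a definite gap.

In what follows, energies are given in electronic energy at ωB97M-V/def2-TZVP//B3LYP-D3(BJ)/def2-SVP in the gas phase, unless something else is named, and a barrier is counted from the reactant at its lowest located minimum. On the order of the two members, the blind forecast that the (methoxycarbonyl)methyl member would have the lower barrier does not hold: the barrier in electronic energy above the reactant at its lowest located minimum at ωB97M-V/def2-TZVP//B3LYP-D3(BJ)/def2-SVP in the gas phase for the methoxy member, 46.5 kcal/mol, is lower than that for the (methoxycarbonyl)methyl member, 47.7 kcal/mol. The blind forecast of 3.0 kcal/mol for the gap by which the (methoxycarbonyl)methyl member would lie below the other, both barriers taken in electronic energy above the reactant at its lowest located minimum at ωB97M-V/def2-TZVP//B3LYP-D3(BJ)/def2-SVP in the gas phase, came out 4.2 kcal/mol too large. From one member to the other, the barrier in electronic energy above the reactant at its lowest located minimum at ωB97M-V/def2-TZVP//B3LYP-D3(BJ)/def2-SVP in the gas phase of the (methoxycarbonyl)methyl member lies 1.2 kcal/mol above that of the methoxy member. The energies from the geometry optimisations stand beside this: the barrier in electronic energy above the reactant at its lowest located minimum at B3LYP-D3(BJ)/def2-SVP in the gas phase for the methoxy member, 49.2 kcal/mol, and that for the (methoxycarbonyl)methyl member, 50.2 kcal/mol, are about the same.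

Each transition state now comes up bond by bond. By bond order is meant the Wiberg bond order in the IAO basis, by charge the IAO charge, at B3LYP-D3(BJ)/def2-SVP. The question goes to N6-C9, the bond at the atom next to C2, and then to C9-C8, the other bond to the leaving carbon. For these two bonds and their carbons, the two members are about the same in the N6-C9 distance, the C9-C8 distance, the charge on C9 and the charge on C8, all at the transition state. As for the place of the saddle point on the path, the transition state is late in both members. The step ends with the open ketene and carbon monoxide, and the reaction energy in electronic energy between the separate, relaxed molecules of the two sides at ωB97M-V/def2-TZVP//B3LYP-D3(BJ)/def2-SVP in the gas phase for the methoxy member, 32.0 kcal/mol, and that for the (methoxycarbonyl)methyl member, 32.6 kcal/mol, are about the same. One reacting atom remains, N6, the atom beside the varied position. The charge on N6 at the transition state of the methoxy member, -0.30 e, is more negative than that at the transition state of the (methoxycarbonyl)methyl member, -0.23 e. Does the charge on N6 go along with the barrier here? In this pair the lower barrier in electronic energy above the reactant at its lowest located minimum at ωB97M-V/def2-TZVP//B3LYP-D3(BJ)/def2-SVP in the gas phase goes with the more negative charge on N6 at the transition state.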